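How high is the barrier in each of these amides? Start with the drawings, pencil in hand. Case A is `[cH:2]1[c:1]([C:7](=[O:6])[N:3]2[CH2:5]c3c([CH2:4]2)c(ccc3F)F)c(O)cc(c1C(C)C)O`, and case B is `C1C[C@H]([CH2:11][N:10]([C:13](=[O:8])[c:12]2ccc(nn2)Nc2ccc(Cl)cc2)[CH2:9]1)C`. Each shows a turn around the bond from carbon to nitrogen of a tertiary amide. At the moving part the pattern repeats: a carbonyl carbon carries its oxygen, an aromatic ring and a ring nitrogen, and that nitrogen also holds a pair of ring carbons. In case A the carbonyl carbon C7 holds O6, N3 and C1, and in case B the carbonyl carbon C13 holds O8, N10 and C12. The neural network potential OrbMol v2 produced the energies and structures. Now the differences at that spot. In case A the aromatic ring is a benzene ring with a hydroxy group on the carbon beside C1, while C2 on the other flank carries hydrogen; another hydroxy group and an isopropyl group sit further round. In case B the aromatic ring is a pyridazine, with C12 bonded to a ring nitrogen and a chlorophenylamino group on the carbon opposite C12. N3 belongs to an isoindoline ring whose fused benzene ring holds a pair of fluorines. N10 belongs to a piperidine ring with a methyl group on the carbon beside C11.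

On to the numbers. Gas-phase electronic energy is meant, measured from the starting minimum. The computation shows a barrier of 11.3 kcal/mol for case A and a 16.7 kcal/mol barrier for case B. One starting conformer of each molecule was followed.

Case A first, starting with the methylene carbons C4 and C5, each bonded to N3 and to a carbon of the fused benzene ring. C4 and C5 of case A trade places: C4 is on the side of O6 before the turn, C5 after the turn. The drawing makes C4 and C5 of case A equivalent: the two ends differ only in how the rest is folded. The end of case A lies at 0.0 kcal/mol against the start, which counts as level. At the transition state the torsion angle O6-C7-N3-C4 of case A comes to 62°; it is about -5° before the turn and about 160° after the turn. At the transition state the torsion O6-C7-N3-C5 of case A comes to -62°; it is about -160° before the turn and about 5° after the turn. At the transition state C4 and C5 of case A straddle the carbonyl plane and lean toward O6. Now the atoms of the amide group. C7-N3 of case A moves from 1.36 Å through 1.44 Å at the saddle to 1.36 Å. The total of the bond angles around N3 of case A goes from 356° before the turn to about 335° at the saddle and to 356° after the turn. C7-O6 of case A moves from 1.24 Å through 1.23 Å in the transition state to 1.24 Å. Then the link from the carbonyl carbon to the hydroxy-bearing benzene ring. C1-C7 of case A turns as well on the way. At the saddle point the departure from flat about C1-C7 of case A comes to about 0°; it is about 30° before the turn and about 30° after the turn.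

Case B next, where C9 and C11 are the ring carbons bonded to N10 and the methyl group sits beside C11 alone. Before the turn C9 of case B stands on the side of O8, and after the turn C11 does. End minus start of case B is 0.4 kcal/mol, too little to call one the lower. C13-N10 of case B goes from 1.35 Å before the turn to 1.44 Å at the transition state and to 1.35 Å after the turn. C13-C12 of case B turns as well on the way.

A note on the method for the margin. OrbMol v2 was fitted to ωB97M-V with def2-TZVPD. A note on the paths as well. One way over the top was located for each molecule, and others may exist. Now set the pair side by side. Case A passes over a barrier 5.4 kcal/mol lower than that of case B. Look again at the hydroxy groups, the fluorines, the chlorophenylamino group and the methyl group. These molecules differ in more than the groups next to the axis.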